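Five reacting atoms form the ring at the saddle point of `CC[N:5]=[N+:8]=[N-:6].c1coc([C:2]#[CH:9])c1>>CC[n:5]1[n:8][n:6][c:2](-c2ccco2)[cH:9]1`: N5, N8 and N6 from the azide, C2 and C9 from the alkyne.

Let me read the drawing the way I would read any scheme. On the left, `CC[N:5]=[N+:8]=[N-:6]` carries its ethyl group on N5, with a formal plus charge on N8 and a formal minus charge on N6. In `[CH:9]#[C:2]c1ccco1`, C9 is the alkyne carbon with the hydrogen, and C2 is the alkyne carbon that carries the furan ring. On the right stands `CC[n:5]1[cH:9][c:2](-c2ccco2)[n:6][n:8]1`, a five-membered ring of three nitrogens and two carbons. Two bonds form, N5-C9 and N6-C2. The ethyl group stays on N5 and the furan ring stays on C2, so the nitrogen with the ethyl group ends up joined to the carbon with the hydrogen.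

The step drawn here, read from left to right, is a 1,3-dipolar cycloaddition of an azide to an alkyne.

Two things interest me when a paper quotes a barrier for a step like this one. How high is it, and how far does the number differ from one level to the next? The saddle point and the minima on both sides were optimised at B3LYP-D3(BJ)/def2-SVP, and every other level here is a single point on those geometries.

Energies are given in electronic energy at B3LYP-D3(BJ)/def2-SVP in the gas phase and a barrier is counted from the separated molecules, unless something else is named. For this step the calculation gives a barrier of 12.8 kcal/mol at B3LYP-D3(BJ)/def2-SVP in the gas phase, in electronic energy, above the separated molecules. The whole reaction comes with a -76.9 kcal/mol reaction energy at B3LYP-D3(BJ)/def2-SVP in the gas phase, in electronic energy, between the separate, relaxed molecules of the two sides.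

Now for the other levels, taken one at a time. The next two differ from each other in basis set, so I take them as a pair. The first of the pair gives a barrier of 17.3 kcal/mol at B3LYP/6-31G(d)//B3LYP-D3(BJ)/def2-SVP in the gas phase, in electronic energy, above the separated molecules. For the whole reaction it gives a -72.5 kcal/mol reaction energy at B3LYP/6-31G(d)//B3LYP-D3(BJ)/def2-SVP in the gas phase, in electronic energy, between the separate, relaxed molecules of the two sides. For this saddle point, from B3LYP-D3(BJ)/def2-SVP to B3LYP/6-31G(d)//B3LYP-D3(BJ)/def2-SVP the barrier, counted from the separated molecules, rises by 4.5 kcal/mol; both barriers are in electronic energy in the gas phase.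

The second of the pair gives a barrier of 17.9 kcal/mol at B3LYP/def2-SVP//B3LYP-D3(BJ)/def2-SVP in the gas phase, in electronic energy, above the separated molecules. Its figure for the whole reaction is a -71.7 kcal/mol reaction energy at B3LYP/def2-SVP//B3LYP-D3(BJ)/def2-SVP in the gas phase, in electronic energy, between the separate, relaxed molecules of the two sides. Set beside the home value, from B3LYP-D3(BJ)/def2-SVP to B3LYP/def2-SVP//B3LYP-D3(BJ)/def2-SVP the barrier, counted from the separated molecules, rises by 5.1 kcal/mol; both barriers are in electronic energy in the gas phase.

What happens if the geometry's own functional stays and only the basis set changes? That route gives a barrier of 16.6 kcal/mol at B3LYP-D3(BJ)/def2-TZVP//B3LYP-D3(BJ)/def2-SVP in the gas phase, in electronic energy, above the separated molecules. The reaction as a whole comes to a -68.8 kcal/mol reaction energy at B3LYP-D3(BJ)/def2-TZVP//B3LYP-D3(BJ)/def2-SVP in the gas phase, in electronic energy, between the separate, relaxed molecules of the two sides. For this step, from B3LYP-D3(BJ)/def2-SVP to B3LYP-D3(BJ)/def2-TZVP//B3LYP-D3(BJ)/def2-SVP the barrier, counted from the separated molecules, rises by 3.8 kcal/mol; both barriers are in electronic energy in the gas phase.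

One level remains, and it changes both functional and basis set. Here the calculation arrives at a barrier of 20.6 kcal/mol at M06-2X/def2-TZVP//B3LYP-D3(BJ)/def2-SVP in the gas phase, in electronic energy, above the separated molecules. The reaction as a whole stands at a -74.2 kcal/mol reaction energy at M06-2X/def2-TZVP//B3LYP-D3(BJ)/def2-SVP in the gas phase, in electronic energy, between the separate, relaxed molecules of the two sides. For the same saddle point, from B3LYP-D3(BJ)/def2-SVP to M06-2X/def2-TZVP//B3LYP-D3(BJ)/def2-SVP the barrier, counted from the separated molecules, rises by 7.8 kcal/mol; both barriers are in electronic energy in the gas phase.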